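`COC(=O)c1ccc([C:5]#[N+:8][N-:7][C:1](C)=[O:2])cc1`

One bond has to be made, C5-O2, and the drawing holds no bond that has to be broken: `COC(=O)c1ccc([C:5]#[N+:8][N-:7][C:1](C)=[O:2])cc1>>COC(=O)c1ccc(-[c:5]2[n:8][n:7][c:1](C)[o:2]2)cc1`. The step drawn here, read from left to right, is a ring closure of an N-acyl nitrile imine to a 1,3,4-oxadiazole.

On the left, C5 bears the benzene ring, which carries the ester group para to it, and C5 is joined to N8 by a triple bond. N8 has the positive formal charge and N7 the negative one. N7 is bonded to C1, and C1 bears a methyl group and a double bond to O2. Along the chain, C5 is joined to N8, N8 to N7, N7 to C1 and C1 to O2. C5-O2 closes the ring.

The product on the right holds a five-membered ring. That ring has two carbon atoms, two nitrogen atoms and one oxygen atom, and it bears the methyl group and the benzene ring with the ester group. The formal charges of the left side are gone from it. In the drawing C1-O2 drops to a single bond, and N7-C1 rises to a double bond. C5-N8, a triple bond on the left, is a bond of the ring on the right. The ester group is drawn alike on both sides.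

To follow this along the path, two conventions are needed. Barriers are counted from the minimum at the reactant end of the path; unless something else is named they are given in electronic energy, in the gas phase, at B3LYP-D3(BJ)/def2-SVP. Also, the bond orders are of Wiberg's kind, in the IAO basis and the charges are IAO charges. The path has a single stage.

The atoms to look at are C5 and O2. At 24% of the stretch of the path in which the bonds change the electronic energy at B3LYP-D3(BJ)/def2-SVP in the gas phase is 6.0 kcal/mol above the minimum at the reactant end of the path, with C5-O2 at 2.36 Å (bond order 0.18).

Where does the transition state lie? The transition state comes at 28% of the stretch of the path in which the bonds change. Judged by how far the bond changes have come, the transition state is early.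

How high does the path stand at that transition state? The calculation gives a barrier in electronic energy above the minimum at the reactant end of the path at B3LYP-D3(BJ)/def2-SVP in the gas phase that comes to 6.0 kcal/mol. Beside it stands a barrier in electronic energy above the minimum at the reactant end of the path at ωB97M-V/def2-TZVP//B3LYP-D3(BJ)/def2-SVP in the gas phase that comes to 4.4 kcal/mol.

What does C5-O2 look like past the transition state? At 51% of the stretch of the path in which the bonds change the electronic energy at B3LYP-D3(BJ)/def2-SVP in the gas phase is 4.0 kcal/mol above the minimum at the reactant end of the path, with C5-O2 at 2.07 Å (bond order 0.40).

The point at 51% of that stretch is not the path's end: its energy stands 37.1 kcal/mol above the minimum at the product end of the path. The whole step comes to a reaction energy of -33.1 kcal/mol in electronic energy between the minima at the two ends of the path at B3LYP-D3(BJ)/def2-SVP in the gas phase. B3LYP-D3(BJ)/def2-SVP puts this step's reaction energy too high: on the same geometries ωB97M-V/def2-TZVP gives -42.2 kcal/mol.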